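What the forecaster could see was limited to the drawn structures, the list of bonds that change, and the setting of the calculation; every length, bond order, charge and energy was withheld. The structures themselves are quickly read. The reactant is `[CH3:3][n:7]1[cH:1][cH:5][n:2][cH:9]1`, a five-membered ring with two nitrogen atoms and a methyl group on N7. The product is `[CH2-:3][N+:7]1=[CH:9][N:2]=[CH:5][CH2:1]1`, drawn with a formal positive charge on N7 and a formal negative charge on the exocyclic carbon C3. With labels the step is `[CH3:3][n:7]1[cH:9][n:2][cH:5][cH:1]1>>[CH2:1]1[CH:5]=[N:2][CH:9]=[N+:7]1[CH2-:3]`. Between the two pictures C3-H3 breaks and C1-H3 forms. C3 and C1 are both bonded to N7, so the reacting atoms C3, N7, C1 and H3 form a ring of four atoms at the transition state.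

From this the forecaster reasoned toward a barrier in two layers. It reasoned that C3 would be left as a carbanion with only weak support from the neighbouring positive nitrogen. It reasoned further that a hydrogen added at C1 would saturate that carbon and cost the ring its special stabilisation. The product was therefore expected to lie very high above the reactant. The forecaster argued that the four-membered arrangement would bend the partial bonds badly and give the hydrogen poor overlap, so that the saddle point should stand above even that costly product. On the look of the transition state, the forecaster concluded that it would be late. Both partial bonds to H3 were expected to be stretched beyond a normal carbon-hydrogen bond, and the forecaster pictured H3 closer to C1 than to C3.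

The data set of Grambow, Pattanaik and Green gives the saddle point and the energies at B97-D3/def2-mSVP: electronic energies in the gas phase, each side as the set optimised it. Ours, at B3LYP-D3(BJ)/def2-SVP on the set's geometries, are the bond orders (Wiberg, IAO basis), the IAO charges and any energy named at that level. The set checked that the motion of the imaginary mode fits the bonds that change, and it reports no path followed down from the saddle point.

The geometry comes before the energies. In the reactant the calculation gives C3-H3 at 1.10 Å in the reactant, and on the other side it gives C1-H3 at 1.10 Å in the product. Between these two pictures stands the saddle point, where the calculation gives lengths of 1.32 Å for C1-H3 and 1.70 Å for C3-H3 at the transition state. The mode that belongs to it has a single imaginary frequency of 1472i cm-1. The bond orders put the same picture in another currency: the calculation finds C1-H3 with a bond order of 0.56 at the transition state and C3-H3 with a bond order of 0.37. Expressed as shares of the change between reactant and product, C1-H3 has made 60% of its change in bond order, and C3-H3 has made 62% of its change in bond order. On the two bonds to H3 set side by side: at the transition state, C3-H3 and C1-H3 are about equally far along. The ring takes part as well, and the calculation gives C1-C5 with a bond order of 1.23 at the transition state and C5-N2 with a bond order of 1.49. For the carbon that gives up the hydrogen, the charges are -0.28 e on C3 in the reactant and -0.43 e on C3 at the transition state.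

The energies can now be placed. For the forward direction the calculation gives a 92.8 kcal/mol barrier above the reactant. The two sides differ by a 46.9 kcal/mol reaction energy. For the way back the calculation gives a 45.9 kcal/mol reverse barrier above the product.

The verdicts can be taken item by item. On the height of the saddle point: the blind forecast of 92.0 kcal/mol for the barrier lies 0.8 kcal/mol under the calculated value and counts as a hit. On its position between the two sides: the blind forecast that the transition state would be late holds: the transition state is late. On the forming bond: the blind forecast of 1.40 Å for C1-H3 at the transition state is 0.08 Å longer than the calculated value and counts as a hit. On the breaking bond: the forecast of 1.46 Å for C3-H3 is 0.24 Å shorter than the calculated value.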